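`CC(C)(C)O[C:9](=[CH2:6])[CH2:7][Se@@:4](C)=[O:1]>>CC(C)(C)O[C:9]([CH2:6][O:1][Se:4]C)=[CH2:7]`

`CC(C)(C)[C:9](=[CH2:6])[CH2:7][Se@@:4](C)=[O:1]>>CC(C)(C)[C:9]([CH2:6][O:1][Se:4]C)=[CH2:7]`

One class holds both reactions shown: taken from left to right as drawn, either one is a [2,3]-sigmatropic rearrangement of an allylic sulfoxide or selenoxide (the Mislow-Evans type).

The tert-butoxy member and the tert-butyl member form and break the same bonds between the same labelled atoms. On the left-hand side of each stands one molecule, an allylic selenoxide: C9 carries the terminal methylene carbon C6 through a double bond and the methylene carbon C7 through a single bond, and C7 is bonded to the selenium atom Se4, which bears a methyl group and is double-bonded to the oxygen atom O1. On the right-hand side of each stands an isomer of that molecule, with C6 bonded to O1, O1 bonded to Se4, and C7 as the terminal methylene carbon. The right-hand side has the new bond C6-O1, and C7-Se4 is gone. C9-C7 rises to a double bond, while C6-C9 and Se4-O1 each drop to a single bond. The one group that is changed sits on C9: the tert-butoxy member has a tert-butoxy group there, joined through its oxygen atom, and the tert-butyl member has a tert-butyl group, joined through its central carbon atom. On both sides the group stands on C9, an atom whose bonds change, next to C6 and C7. On neither side is C9 bonded to O1 or Se4.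

Only the medium changes; the reaction energies stay electronic and at B3LYP-D3(BJ)/def2-SVP; a reaction energy is, for both members, the difference between the reactant and the product, each at its lowest located minimum, left-hand side subtracted from right-hand side; which member has the lower, that is the more negative, reaction energy is said only for differences above 1.0 kcal/mol; the four numbers rest on the structures optimised in the gas phase.

The reaction energies in the gas phase are -16.8 kcal/mol (the tert-butoxy member) and -18.6 kcal/mol (the tert-butyl member): the tert-butyl member is lower in reaction energy by 1.8 kcal/mol.

In a conductor-like polarizable continuum model of toluene, -14.4 kcal/mol is computed as the reaction energy of the tert-butoxy member, -15.9 kcal/mol as that of the tert-butyl member; the two differ by 1.5 kcal/mol, with the tert-butyl member the lower.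

The difference, the tert-butyl member's reaction energy less the tert-butoxy member's, is itself a reaction energy: that of a formal exchange, the tert-butyl member's reaction run forwards and the tert-butoxy member's run backwards.

Between the gas phase and the conductor-like model of toluene the shifts in reaction energy are +2.4 kcal/mol for the tert-butoxy member, +2.7 kcal/mol for the tert-butyl member; the difference reads -1.8 kcal/mol in the gas phase and -1.5 kcal/mol in the conductor-like model of toluene and so changes by 0.3 kcal/mol.

Within the class (66 counted pairs from 59 reactions), the median shift of a reaction energy is 2.4 kcal/mol in size, the median change of a difference 0.2 kcal/mol; eight in ten differences change by 0.5 kcal/mol or less; a lower member can be named in the gas phase in 39 pairs: in the conductor-like model of toluene the same member is lower in 29, the other in none, and the call is too close in 10; this pair is one of the pairs counted for the class.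

If a further pair from the class is to be judged, carry the difference in the gas phase over unchanged; eight times out of ten the difference in the conductor-like model of toluene lies within 0.5 kcal/mol of that; in 29 of the 39 ranked pairs the lower member stays the same; for a single reaction energy the median shift is 2.4 kcal/mol: at least twice a difference's 0.2 kcal/mol; agreement between the two settings is counted; the accuracy of the continuum model is a separate matter.

The rule, applied to this pair, misses by 0.3 kcal/mol, within the 0.5 kcal/mol allowed; and the tert-butyl member keeps the lower reaction energy from the gas phase to the conductor-like model of toluene.

How often such an estimate holds was counted on some computed cases of the class; for further cases it may hold less often.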